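`O=c1o[cH:6][cH:5][cH:8][cH:2]1.C[C:3](C)=[CH:7]Cl`

Which bonds have to be made and broken here: is it C2-C7 and C6-C3? Take the reaction as drawn and see: `O=c1o[cH:6][cH:5][cH:8][cH:2]1.C[C:3](C)=[CH:7]Cl>>C[C:3]1(C)[C@@H:6]2OC(=O)[C@@H:2]([CH:8]=[CH:5]2)[C@H:7]1Cl`. The step drawn here, read from left to right, is a Diels-Alder reaction of a 2-pyrone with an alkene.

On the left you have two molecules. The pyrone, `O=c1[cH:2][cH:8][cH:5][cH:6]o1`, is a six-membered ring of five carbons and one oxygen, a cyclic ester with its carbonyl carbon in the ring. The alkene, `C[C:3](C)=[CH:7]Cl`, is an open chain whose double bond joins C3 and C7. On the right you have one molecule, `C[C:3]1(C)[C@H:7](Cl)[C@@H:2]2[CH:8]=[CH:5][C@H:6]1OC2=O`, a bicyclic ester. What is new? C2-C7 forms and C6-C3 forms, and those are the two new bonds. What is gone? No link between two atoms is lost outright: C2-C8, C5-C6 and C7-C3 each drops to a single bond, and C8-C5 rises to a double bond. What sits at the reacting atoms? C6 carries the ring oxygen and C2 the carbonyl carbon. C3 carries two methyl groups, and C7 carries the chlorine and a hydrogen. In the product, C2 and C6 are the bridgeheads, linked by three bridges of two atoms each: the ester unit, C8-C5 and C7-C3. The drawing gives C2, C6 and C7 a fixed configuration.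

Throughout this class two molecules become one; for both reaction energies the reactant side's energy is taken off the product side's: a difference between the separate, relaxed molecules of the two sides; the level is B3LYP-D3(BJ)/def2-SVP in the gas phase, for geometries and harmonic frequencies too; each species counts as an ideal gas at 1 atm, 298.15 K. In electronic energy the reaction energy is -22.1 kcal/mol, in free energy -2.8 kcal/mol: this step's correction comes to +19.3 kcal/mol. Two molecules end as one, so free motion has turned into vibration: the entropy term alone comes to +16.1 kcal/mol; the remaining +3.2 kcal/mol of the correction comes from zero-point energy and thermal enthalpy. Class aside, over 22,021 computed steps in which two molecules become one, none larger than 28 non-hydrogen atoms, the correction has a median of +18.1 kcal/mol, and four in five lie between +16.1 kcal/mol and +19.7 kcal/mol; where no class is known, add 18.1 kcal/mol to the electronic reaction energy and keep a margin of 2.0 kcal/mol. The margin is too narrow for some kinds of joining, though, whose correction is only about 15 kcal/mol. Among 317 counted steps of this class the median correction is +18.8 kcal/mol; +18.1 kcal/mol to +19.5 kcal/mol holds four in five; the step told here stands inside that range. On a further step of the class the estimate of the reaction energy in free energy is its electronic reaction energy plus 18.8 kcal/mol, give or take 0.7 kcal/mol, as far as that range reaches from the median; neither margin says how accurate a reaction energy is at this level: each measures the spread of the correction. For this step the count of molecules alone leads to -4.0 kcal/mol, the calculation to -2.8 kcal/mol: a gap of 1.2 kcal/mol, inside the count's margin of 2.0 kcal/mol. The class's rule, worked likewise: -22.1 kcal/mol plus 18.8 kcal/mol gives -3.3 kcal/mol, 0.5 kcal/mol from the computed -2.8 kcal/mol, inside the class's margin of 0.7 kcal/mol; here the class's rule comes nearer.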